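`C[Si](C)(C)[C:3]#[N+:7][O-:2].N#C[C:1]#[C:4]C#N`

Notes to self on this step. Start with the left side. C3 carries a trimethylsilyl group and is drawn triple-bonded to N7. N7 has a positive formal charge and holds O2, which has a negative formal charge. The partner is an alkyne with carbons C1 and C4, and each of them carries a cyano group. The two ends of that alkyne bear the same group, so swapping C1 and C4 leaves the same molecule and there is one product to draw. Written out, the reaction is `C[Si](C)(C)[C:3]#[N+:7][O-:2].N#C[C:1]#[C:4]C#N>>C[Si](C)(C)[c:3]1[n:7][o:2][c:4](C#N)[c:1]1C#N`. The step drawn here, read from left to right, is a 1,3-dipolar cycloaddition of a nitrile oxide to an alkyne.

Two bonds form, C3-C1 and O2-C4. The ring of the product as drawn has five atoms, running C3, N7, O2, C4, C1 and back to C3. The silyl group stays on C3, and the cyano groups stay on C1 and C4. In that ring, the cyano group on C4 sits beside O2, and the cyano group on C1 sits beside C3. C3-N7 and C1-C4 are triple bonds on the left and ring bonds on the right. Every atom of both partners is still there in the product, and nothing is lost.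

Now to the path itself. The path runs in one stage. Unless the sentence names something else, read every energy as electronic energy at B3LYP-D3(BJ)/def2-SVP in the gas phase and every barrier as measured from the complex of the two partners. By bond order is meant the Wiberg bond order in the IAO basis. The atoms to watch are C3 with C1 and O2 with C4, the pairs that carry the new bonds. In the calculation, the point at 2% of the stretch of the path in which the bonds change has an electronic energy at B3LYP-D3(BJ)/def2-SVP in the gas phase of 10.4 kcal/mol above the complex of the two partners, with 2.58 Å for C3-C1 (bond order 0.07), 2.44 Å for O2-C4 (0.08).

Where does the transition state lie on that stretch? The transition state lies at 35% of the stretch of the path in which the bonds change. How high does it stand? The climb comes out as a 17.7 kcal/mol barrier above the complex of the two partners, in electronic energy at B3LYP-D3(BJ)/def2-SVP in the gas phase. Beside it stands an 18.5 kcal/mol barrier above the complex of the two partners, in electronic energy at ωB97M-V/def2-TZVP//B3LYP-D3(BJ)/def2-SVP in the gas phase. How far have the two forming bonds come at that saddle point? Early or late is judged here by the bond orders: on average the two forming bonds have come 24% of their way at the transition state (early under 40%, late over 60%), which makes it early; the place on the way, in per cent of the stretch, is a second measure. For the atoms themselves, C3-C1 and O2-C4 are again the two to read. In the same calculation, the point at 35% of the stretch of the path in which the bonds change has an electronic energy at B3LYP-D3(BJ)/def2-SVP in the gas phase of 17.7 kcal/mol above the complex of the two partners, with 2.18 Å for C3-C1 (bond order 0.31), 2.15 Å for O2-C4 (0.26). The path goes on beyond the point at 35% of that stretch: the energy there is still 73.0 kcal/mol above the minimum at the product end of the path. The calculation gives a reaction energy of -55.3 kcal/mol between the minima at the two ends of the path, in electronic energy at B3LYP-D3(BJ)/def2-SVP in the gas phase. B3LYP-D3(BJ)/def2-SVP puts this step's reaction energy too high: on the same geometries ωB97M-V/def2-TZVP gives -64.7 kcal/mol.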